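Follow the step `C[N-:9][N+:2]#[C:8]c1ccc(C#N)cc1.N#CC[N:5]=[CH2:3]>>C[N:9]1[N:2]=[C:8](c2ccc(C#N)cc2)[N:5](CC#N)[CH2:3]1` from the reactant end to the product end, and state where its transition state lies and how high its barrier is.

Two bonds have to be made, C8-N5 and N9-C3, and none has to be broken outright. N5-C3 drops to a single bond. C8-N2 is drawn triple on the left and double on the right. N9-N2 is drawn as a single line on both sides.

Now the two partners, atom by atom. In `C[N-:9][N+:2]#[C:8]c1ccc(C#N)cc1` a methyl group stands on N9, which carries the formal negative charge. N2, with the formal positive charge, links N9 to C8, and C8 bears the cyanophenyl group. In `[CH2:3]=[N:5]CC#N` a cyanomethyl group stands on N5, and C3 is a methylene end. Both cyano groups appear unchanged on the two sides of the drawing.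

The drawn product `C[N:9]1[CH2:3][N:5](CC#N)[C:8](c2ccc(C#N)cc2)=[N:2]1` holds a ring of five atoms and carries no formal charges. Going round that ring, N9 is joined to N2, N2 to C8, C8 to N5, N5 to C3, and C3 to N9. So each end of the chain N9, N2, C8 takes up one end of the link between N5 and C3.

As drawn, from left to right, this step is a 1,3-dipolar cycloaddition of a nitrile imine to an imine. The path runs in one stage.

Two conventions apply from here on. Unless something else is named, an energy here is an electronic energy at B3LYP-D3(BJ)/def2-SVP in the gas phase and a barrier is counted from the complex of the two partners. Bond orders are Wiberg bond orders in the IAO basis.

Where does the transition state lie? 31% of the stretch of the path in which the bonds change lies before the transition state. The atoms to watch are C8 with N5, and N9 with C3: the point at 31% of the stretch of the path in which the bonds change has an electronic energy at B3LYP-D3(BJ)/def2-SVP in the gas phase of 5.2 kcal/mol above the complex of the two partners, with 2.22 Å for C8-N5 (bond order 0.23), 2.35 Å for N9-C3 (0.22).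

How far have the two forming bonds come at the transition state? The two forming bonds have made 21% of their change in bond order at the transition state, on average: by that measure (under 40% early, over 60% late) it is early; where it lies on the way, in per cent of the stretch, is another measure.

How high is the barrier? The calculation finds a barrier that comes to 5.2 kcal/mol in electronic energy above the complex of the two partners at B3LYP-D3(BJ)/def2-SVP in the gas phase. Beside it stands a barrier that comes to 6.5 kcal/mol in electronic energy above the complex of the two partners at ωB97M-V/def2-TZVP//B3LYP-D3(BJ)/def2-SVP in the gas phase.

The way on leads toward the ring of the drawn product, with C8 and N5 as one of its links and N9 and C3 as another. The same four atoms can be read once more: the point at 99% of the stretch of the path in which the bonds change has an electronic energy at B3LYP-D3(BJ)/def2-SVP in the gas phase of 45.8 kcal/mol below the complex of the two partners, with 1.46 Å for C8-N5 (bond order 0.99), 1.51 Å for N9-C3 (0.94). At 99% of that stretch the path is not yet at its end: the energy there lies 6.0 kcal/mol above the minimum at the product end of the path. Over the whole step the calculation shows a reaction energy that comes to -51.8 kcal/mol in electronic energy between the minima at the two ends of the path at B3LYP-D3(BJ)/def2-SVP in the gas phase.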